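`[CH:2](c1c(n(-c2ccccc2)nc1C)Oc1c(cccc1)Cl)=[O:3].C12=NN([C:4]N2CCC1)c1c(cc(cc1C)C)C.CO`

A: The bonds to name are C2-C4 and C2-O3, and this is the reaction as drawn: `[CH:2](c1c(n(-c2ccccc2)nc1C)Oc1c(cccc1)Cl)=[O:3].C12=NN([C:4]N2CCC1)c1c(cc(cc1C)C)C.CO>>c1(c(C)nn(c1Oc1ccccc1Cl)-c1ccccc1)[C@H:2]([c:4]1[n+](-c2c(cc(C)cc2C)C)nc2n1CCC2)[O-:3].CO`. What happens here is an addition of an N-heterocyclic carbene to an aldehyde, with methanol beside the oxygen.
B: Which bonds change, then?
A: C2-C4 forms, between the aldehyde carbon C2 and the carbene carbon C4. No bond breaks as drawn. C2-O3 turns into a single bond, and in the product O3 bears a negative charge while the triazole ring bears a positive one.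
B: What sits on the reacting atoms?
A: C2 carries one hydrogen and a five-membered ring with two adjacent nitrogens. The ring carbons next to that attachment carry a methyl group and a chlorophenoxy group. C4 lies between two nitrogens of its own five-membered ring: one bears the mesityl group, the other belongs to a second five-membered ring fused on.
B: And the methanol?
A: It appears unchanged on both sides, with no new bond drawn to it.
B: How far apart are C2 and C4 at the saddle point, and how does that compare with the new bond in the product?
A: The optimised structure has C2-C4 at 2.06 Å at the transition state, beside C2-C4 measuring 1.53 Å at the path's end. GFN2-xTB provided the bond orders, of Wiberg's kind.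
B: What bond orders do C2-C4 and C2-O3 have there?
A: The computation finds a C2-C4 bond order of 0.38 at the transition state and a C2-O3 bond order of 1.52.
B: What is the barrier, and where does the step finish?
A: OrbMol v2 (a neural network potential) yielded both energies and geometries. The potential aims to copy ωB97M-V in def2-TZVPD. Electronic energies were corrected by a small network trained on related steps at the potential's target DFT level. For the energies, gas-phase free energy (298 K and 1 atm, Grimme's treatment of low modes) is meant, counted from the minimum on the reactant side; at the reactant end the molecules lie together as a single complex. The computed step has a barrier of 8.3 kcal/mol. Beside it stands a 0.4 kcal/mol reaction energy from the first minimum to the last, the products staying together as one complex. The start is one located arrangement of the partners, in one conformer, which need not be the lowest. Not drawn is a hydrogen bond at all three points, from a hydroxyl hydrogen of the methanol to O3. The thermal terms come from the potential without the correction.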